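`C/[CH:6]=[C:8](\O)[CH2:7][C:3](N)=O`

Read off the drawn reactant, a hydroxyl group sits on C8 and a methyl group on C6, the two carbons of the double bond, and the methylene carbon C7 next to C8 carries the amide carbon C3, which bears a carbonyl oxygen and an amino group. The step as drawn is `C/[CH:6]=[C:8](\O)[CH2:7][C:3](N)=O>>C[CH:6]1[C:8](O)([C:3](N)=O)[CH2:7]1`. A class means here the same pattern of bonds that form, break or change their order, between the same elements; its members are steps of two public data sets, computed anew. The reactant is an open-chain enol with a primary amide at the end of its chain, and its five carbons run in one line from the methyl carbon through C6, C8 and C7 to C3. It holds no ring. Four bonds change, all of them between carbons. Two bonds form, C7-C6 and C3-C8; one breaks, C7-C3; and C8-C6 drops to a single bond. The amide carbon C3 thus exchanges C7 for C8 as its carbon neighbour, and C7 takes up C6 in its place. The oxygen and the amino group stay on C3, so the amide group arrives on C8 whole. The hydroxyl group stays on C8, the methyl group stays on C6, C7 keeps its two hydrogens, and C6 keeps its one. No bond to oxygen, nitrogen or hydrogen is touched. In the calculation, the reacting atoms C3, C7, C6 and C8 form a ring of four atoms at the saddle point. What is new in the product is a three-membered ring of C6, C7 and C8, and C8, the ring carbon that bore the hydroxyl group alone, now bears the hydroxyl group and the amide group.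

The geometries come from B3LYP-D3(BJ)/def2-SVP; the barriers, electronic energies in the gas phase, count from the minimum at the reactant end of the path. At M06-2X/def2-TZVP this step's barrier is 80.8 kcal/mol, at ωB97M-V/def2-TZVP 81.1 kcal/mol: a move by +0.3 kcal/mol. Eight of ten of the 256 steps of its class computed alike show a move between -0.4 kcal/mol and +2.1 kcal/mol, with a median of +0.8 kcal/mol: this step lies inside that span. In eight of ten or more of these steps the class's median, added to the barrier at M06-2X/def2-TZVP, gave the barrier at ωB97M-V/def2-TZVP to within 1.3 kcal/mol: on a next step of the class computed alike allow for that much. On this step itself 80.8 kcal/mol with the median added gives 81.6 kcal/mol, 0.5 kcal/mol from the 81.1 kcal/mol at ωB97M-V/def2-TZVP: within that allowance; taken as it is, the barrier at M06-2X/def2-TZVP misses that at ωB97M-V/def2-TZVP by 0.3 kcal/mol; this step is one of the 256 steps counted.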